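How does this acetyl nitrile oxide join the alkyne, and how high is the barrier of that step?

Let us begin with the groups on the reacting atoms, and read them off the reaction as drawn: `CC(=O)[C:4]#[N+:9][O-:6].CS[C:3]#[C:2]C>>CS[c:3]1[c:4](C(C)=O)[n:9][o:6][c:2]1C`. In the nitrile oxide, C4 carries an acetyl group and is joined by a triple bond to N9. N9 bears a formal positive charge, and O6, bonded to it, bears a formal negative charge. So C4, N9 and O6 form a chain of three atoms, with a carbon at one end and an oxygen at the other. In the alkyne, C3 and C2 are joined by a triple bond. C3 carries a methylthio group, attached through its sulfur, and C2 carries a methyl group. Neither end of that triple bond bears a hydrogen.

Now, what has to happen? Look at the product, `CS[c:3]1[c:4](C(C)=O)[n:9][o:6][c:2]1C`. Its ring holds five atoms: C3, C4, N9, O6 and C2. Walk round that ring and you meet two links that the partners lack: C4 is bonded to C3, and O6 is bonded to C2. So two bonds form, C4-C3 and O6-C2, and they tie the two ends of the chain to the two ends of the triple bond. The drawing also tells you which end goes with which: the acetyl-bearing C4 is joined to the sulfur-bearing C3, and O6 is joined to the methyl-bearing C2. All three groups stay on their carbons, and N9 and O6 carry no substituent in the ring. The formal charges of the nitrile oxide are gone from the product as drawn. C4-N9 and C3-C2 are triple bonds on the left of the arrow and ring bonds on the right. No atom leaves: everything in the two partners ends up in the one product.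

So how high is the pass between the two partners and this ring?

No structure was relaxed in a solvent: each number there rests on single points at the gas-phase geometries and is set against the gas phase; energies are electronic, at B3LYP-D3(BJ)/def2-SVP, the barrier counted from the complex of the two partners; 0.5 kcal/mol or less counts as about the same. The saddle point in question is the one at which the reacting atoms form a ring of five atoms. The calculation gives a barrier of 19.6 kcal/mol in the gas phase for this step. The conductor-like model lowers the barrier by 1.0 kcal/mol in acetonitrile and lowers it by 0.5 kcal/mol in toluene: the second counts as about the same as in the gas phase. SMD lowers the barrier by 1.1 kcal/mol in acetonitrile and lowers it by 0.4 kcal/mol in toluene: the second counts as about the same as in the gas phase. The conductor-like model and SMD lie within 0.5 kcal/mol of each other in the barrier, for each solvent. Charges are IAO charges. The labelled atoms are C4, N9 and O6 of the nitrile oxide and C3 and C2 of the alkyne: C4-C3 and O6-C2 form, and C4-N9, N9-O6 and C3-C2 change their bond order. The labelled atoms bear 0.21 e less charge, whatever its sign, at the transition state than at the reactant end of the path. In every 100 steps computed alike whose labelled atoms bear over 0.10 e less charge, signs aside, at the transition state, acetonitrile in the conductor-like model lowers the barrier in 31, raises it in 32 and leaves it about the same in 37: this step belongs to the 31 with the lower barrier; in SMD acetonitrile lowers this step's barrier.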